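As drawn, the two partners are `C[OH:9]` and `C[CH2:4][N:3]=O`. In the first, the hydroxyl oxygen O9 carries a methyl group and the hydrogen H9. In the second, the methylene carbon C4 carries a methyl group and the nitrogen N3, and N3 is doubly bonded to an oxygen that takes no part in the exchange. The labelled reaction is `C[OH:9].C[CH2:4][N:3]=O>>C[CH3:4].C[O:9][N:3]=O`. Two bonds form and two break. The hydrogen is handed over to carbon, so that C4-H9 forms and O9-H9 breaks. The nitroso group changes its neighbour, so that N3-O9 forms and C4-N3 breaks. The products are `CC` and `CON=O`, and the reacting atoms form a ring of four atoms at the transition state.

What would one expect from these structures alone? The forecaster reasoned that the bonds traded are of roughly equal worth on both sides, so that it expected no pull from the products to ease the climb. The forecaster pictured a hydrogen bridging between oxygen and an unactivated alkyl carbon in a small ring with bent bonds, and it reasoned that such an exchange should be among the costliest of elementary steps. On the sequence, the forecaster thought that O9-H9 would lengthen ahead of the tightening of C4-H9, because the oxygen is being taken up by nitrogen and because the new bond to carbon should wait for C4-N3 to give way. From the near balance of the two sides the forecaster inferred that the transition state should lie midway. It expected a single saddle with all four distances changing in one continuous sweep.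

Two conventions are needed to follow the path: unless something else is named, an energy here is an electronic energy at B3LYP-D3(BJ)/def2-SVP in the gas phase, and a barrier is counted from the complex of the two partners, and bond orders are Wiberg bond orders in the IAO basis.

At the reactant end the thing to look at is where H9 stands relative to C4 and where O9 stands relative to N3: at 1% of the stretch of the path in which the bonds change the electronic energy at B3LYP-D3(BJ)/def2-SVP in the gas phase is 11.9 kcal/mol above the complex of the two partners, with C4-H9 at 2.24 Å (bond order 0.01), N3-O9 at 2.36 Å (0.08), O9-H9 at 0.96 Å (0.85), C4-N3 at 1.64 Å (0.90).

The next question is where the top of the path lies, and the calculation answers that the transition state lies at 51% of the stretch of the path in which the bonds change. Concerning its position, the blind forecast that the transition state would be central holds: judged by how far the bond changes have come, the transition state is central. The height of this point is a barrier in electronic energy above the complex of the two partners at B3LYP-D3(BJ)/def2-SVP in the gas phase that comes to 51.1 kcal/mol. On the same geometries the second method yields a barrier in electronic energy above the complex of the two partners at ωB97M-V/def2-TZVP//B3LYP-D3(BJ)/def2-SVP in the gas phase that comes to 63.5 kcal/mol. Against the path's own value, the blind forecast of 60.0 kcal/mol for the barrier in electronic energy above the complex of the two partners at B3LYP-D3(BJ)/def2-SVP in the gas phase was 8.9 kcal/mol too high.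

How do the two bonds to H9 share the transfer? O9-H9 reaches half of its change at 50% of the stretch of the path in which the bonds change, and C4-H9 reaches half of its change at 52% of that stretch. As for the sequence, the blind forecast that O9-H9 would change before C4-H9 along the path does not hold: along the path O9-H9 and C4-H9 change together. The forecast that the path would run in one stage holds: along the path the bonds change in one stage.

What remains is the product end, where the four ring contacts can be read once again: at 100% of the stretch of the path in which the bonds change the electronic energy at B3LYP-D3(BJ)/def2-SVP in the gas phase is 8.8 kcal/mol above the complex of the two partners, with C4-H9 at 1.09 Å (bond order 0.94), N3-O9 at 1.53 Å (0.94), O9-H9 at 2.08 Å (0.01), C4-N3 at 2.76 Å (0.01).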